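Let us start from the one molecule on the board, `O=[C:5]1[CH2:6][C@:3](c2ccccc2Cl)(C(F)(F)F)[O:9]1`. The ring in this drawing has four atoms. Going round it we meet C3, O9, C5 and C6. C5 carries the carbonyl oxygen, C6 is a methylene, and C3 bears the trifluoromethyl group and a phenyl ring with a chlorine next to its point of attachment.

A four-membered ring can open into two fragments in two ways, by cutting one pair of opposite ring bonds or the other. That is our fork. On the path we call the loss of carbon dioxide, C6-C5 breaks and C3-O9 breaks. O9-C5 rises to a double bond, and C6-C3 rises to a double bond. On the board that is `O=[C:5]1[CH2:6][C@:3](c2ccccc2Cl)(C(F)(F)F)[O:9]1>>O=[C:5]=[O:9].FC(F)(F)[C:3](c1ccccc1Cl)=[CH2:6]`. C5 leaves with O9 and its carbonyl oxygen as carbon dioxide, and C3 and C6 end up in the alkene, with the trifluoromethyl group and the aryl ring still on C3.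

On the other path, the loss of a ketene, the roles of the bonds swap. C6-C3 breaks and O9-C5 breaks. C6-C5 rises to a double bond, and C3-O9 rises to a double bond. We write that as `O=[C:5]1[CH2:6][C@@:3](c2ccccc2Cl)(C(F)(F)F)[O:9]1>>O=[C:5]=[CH2:6].FC(F)(F)[C:3](c1ccccc1Cl)=[O:9]`. Here O9 stays on C3, in a ketone that carries those same two groups, and C5 and C6 leave as the ketene.

The drawing tells us what must change and leaves the rest open. How stretched are the breaking bonds at each saddle point? Do the two bonds of a pair keep pace with each other? How high does each saddle point stand, and which path is favoured?

To follow how far a bond has come we need a measure, and here bond orders are Wiberg bond orders in the IAO basis, at B3LYP-D3(BJ)/def2-SVP.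

Take the loss of carbon dioxide. The optimised saddle point has 1.74 Å for C6-C5 and 2.21 Å for C3-O9 at the transition state of the loss of carbon dioxide path. On average the two breaking bonds stand at 59% of their change in bond order.

Now we turn to the loss of a ketene. Its saddle point has 2.23 Å for C6-C3 and 1.83 Å for O9-C5 at the transition state of the loss of a ketene path. On average the two breaking bonds stand at 62% of their change in bond order.

With both structures on the board, we can ask how high they stand. What follows is electronic energy at ωB97M-V/def2-TZVP on geometries from B3LYP-D3(BJ)/def2-SVP in the gas phase wherever nothing else is named, with each barrier counted from the reactant at its lowest located minimum. From the loss of carbon dioxide path to the loss of a ketene path the barrier in electronic energy above the reactant at its lowest located minimum at ωB97M-V/def2-TZVP//B3LYP-D3(BJ)/def2-SVP in the gas phase goes up by 12.7 kcal/mol, from 49.4 kcal/mol to 62.1 kcal/mol. For the pair of routes we have drawn, the loss of carbon dioxide path is favoured over the loss of a ketene path, of the paths computed.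

What about the two product sides, the alkene with carbon dioxide and the ketone with the ketene? The reaction energy in electronic energy between the separate, relaxed molecules of the two sides at ωB97M-V/def2-TZVP//B3LYP-D3(BJ)/def2-SVP in the gas phase on the loss of carbon dioxide path, -8.5 kcal/mol, is lower than that on the loss of a ketene path, 36.8 kcal/mol.

Now we look at what sets the two saddle points apart, one question at a time. How far have the breaking bonds come, path against path? The mean share of their change in bond order that the two breaking bonds have made at the transition state of the loss of carbon dioxide path, 59%, and that at the transition state of the loss of a ketene path, 62%, are about the same.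

Do the two bonds of each pair keep pace? The synchronicity at the transition state of the loss of carbon dioxide path, 0.62, is smaller than that at the transition state of the loss of a ketene path, 0.97.

Which bond has moved on in the carbon dioxide route? C3-O9 is further along than C6-C5 at the transition state of the loss of carbon dioxide path. And in the ketene route? There, at the transition state of the loss of a ketene path, C6-C3 and O9-C5 are about equally far along.

Where does each saddle point lie along its own path? The transition state of the loss of carbon dioxide path is central, and the transition state of the loss of a ketene path is late.

One last line goes on the board, from the method that supplied the geometries: the barrier in electronic energy above the reactant at its lowest located minimum at B3LYP-D3(BJ)/def2-SVP in the gas phase on the loss of a ketene path, 56.6 kcal/mol, is higher than that on the loss of carbon dioxide path, 41.3 kcal/mol.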